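Which groups sit at the reacting atoms can be read off the drawing of the step: `C/[C:3](C[NH:1][C:4]#N)=[CH:8]\O>>C[C@:3]1([C@@H:8](O)[C:4]#N)C[NH:1]1`. The steps classed with this one are steps that start from one molecule, taken from two public data sets and computed anew; they share one pattern of bonds with it: a carbon-carbon bond forms, a carbon-nitrogen bond forms, a carbon-nitrogen bond breaks and a carbon-carbon double bond becomes a single bond. The class takes in which changing bonds share an atom and leaves out all else in a structure; in size the members go up to 10 non-hydrogen atoms.

What does the reactant carry at these atoms? It is one open chain, `C/[C:3](=[CH:8]\O)C[NH:1][C:4]#N`, and an enol. C3 and C8 are the two ends of the carbon-carbon double bond. C3 bears a methyl group and a methylene group, and that methylene group links it to N1. C8 bears a hydroxyl group and one hydrogen. N1 bears one hydrogen and the cyano group, whose carbon is C4.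

Which bonds change? N1-C4 breaks and C8-C4 forms. In the same step N1-C3 forms and C3-C8 drops to a single bond. At the saddle point the reacting atoms N1, C3, C8 and C4 form a ring of four atoms.

What is new in the product? `C[C@:3]1([C@@H:8](O)[C:4]#N)C[NH:1]1` is an aziridine, with a three-membered ring of N1, C3 and the methylene carbon. C3 now bears N1 as well as its methyl group. C8 now bears the cyano group, and both C3 and C8 are stereocentres as drawn.

On geometries from B3LYP-D3(BJ)/def2-SVP throughout: electronic energies in the gas phase, with barriers from the minimum at the reactant end of the path.

From B3LYP-D3(BJ)/def2-SVP to ωB97M-V/def2-TZVP this step's barrier goes from 71.7 kcal/mol to 70.8 kcal/mol: by -0.9 kcal/mol. Over 182 steps of the class, computed alike, that change has a median of -1.7 kcal/mol; its middle eight tenths run from -3.8 kcal/mol to +2.4 kcal/mol: this step lies inside that span. The allowance, 4.1 kcal/mol, is larger than the class's median move, -1.7 kcal/mol: on a next step of this class computed alike expect the barrier at ωB97M-V/def2-TZVP within 4.1 kcal/mol of the barrier at B3LYP-D3(BJ)/def2-SVP with the median added, as in eight of ten or more of these steps; on a single step the median may bring the sum nearer or take it further off. With nothing added this step's barriers at B3LYP-D3(BJ)/def2-SVP and at ωB97M-V/def2-TZVP lie 0.9 kcal/mol apart; adding the median gives 70.0 kcal/mol and leaves 0.8 kcal/mol: within the allowance. This step is itself among the 182 steps counted.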